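Look at the step as drawn: `Cc1ccc(OCC(=O)c2cc(C)c(OC[CH:1]=[CH2:4])[c:7]c2O)cc1>>Cc1ccc(OCC(=O)c2cc(C)c3[c:7](c2O)[CH2:4][CH:1]CO3)cc1`. On the left, C7 is a ring carbon that carries the unpaired electron and no hydrogen. One neighbour of C7 bears the hydroxyl group. The other neighbour bears the allyloxy chain, whose oxygen is joined through a methylene group to C1, and C1 is double-bonded to the terminal carbon C4. The ring also carries a methyl group and the ketone side chain, and neither of them stands on a neighbour of C7.

The change drawn is a closure of a six-membered ring by an aryl radical on an allyl group.

What has to change? Compare the two sides. The C4-C7 bond forms, and C4-C1 falls to a single bond. On the right, the unpaired electron sits on C1.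

That leaves you with two questions about the transition state. How close are C4 and C7 there, and how far has the C4-C1 bond stretched? Take the double bond as your reference: the allyl group has C4-C1 at 1.32 Å at the start of the path. The saddle point has C4-C7 at 2.35 Å at the transition state and a C4-C1 distance of 1.34 Å at the saddle point. Beside these stand a C4-C7 distance of 1.51 Å at the path's product end and a C4-C1 distance of 1.48 Å at the product end.

So what is the barrier, and where does the step finish? Now to the energies: the measure is gas-phase free energy (Grimme's treatment of low modes, at 298 K and 1 atm), from the path's first minimum. Behind geometries and energies stands OrbMol v2, a neural network potential. For this step the computation yields a barrier of 5.5 kcal/mol. The step closes with a reaction energy of -39.8 kcal/mol from the first minimum to the last. The barrier comes from a single initial conformer. The potential was built to copy ωB97M-V with def2-TZVPD.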